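Question: what does this step do to its molecules and bonds, and where does it stand within its class?

As drawn in `C[C:1]1=[C:7](Br)[C@@:6]2(F)[C:9](=O)[O:10][C@@H:3]1[CH:4]=[CH:5]2>>O=[C:9]=[O:10].C[c:1]1[cH:3][cH:4][cH:5][c:6](F)[c:7]1Br`, C6 carries fluorine and the carbonyl carbon C9, C3 carries a hydrogen and O10, C7 next to C6 carries bromine, and C1 next to C3 carries a methyl group.

As drawn, from left to right, this step is a retro-Diels-Alder loss of carbon dioxide from the bicyclic adduct of a 2-pyrone and an alkyne.

The adduct has C3 and C6 as its bridgeheads, spanned by three bridges: C1 and C7 joined by a double bond, C4 and C5 joined by a double bond, and the ester link of C9 and O10. The product side holds two molecules. One is carbon dioxide, made of C9, its carbonyl oxygen and O10. The other is a benzene ring built of C1, C3, C4, C5, C6 and C7, with hydrogens on C3, C4 and C5. C6-C9 breaks and C3-O10 breaks. The drawing shows no new bond between atoms that stood apart in the adduct. O10-C9 rises to a double bond in carbon dioxide. C6-C5, C6-C7, C4-C3 and C3-C1, single as drawn in the adduct, gain double-bond character in the benzene ring. In the adduct C3 and C6 each have four neighbours, and in the benzene ring each has three.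

One set of geometries, optimised at B3LYP-D3(BJ)/def2-SVP, serves both levels; all energies are electronic energies in the gas phase; each reaction energy is taken between the separate, relaxed molecules of the two sides.

This step's reaction energy reads -50.1 kcal/mol at B3LYP-D3(BJ)/def2-SVP and -55.4 kcal/mol at B3LYP-D3(BJ)/def2-TZVP, a shift of -5.3 kcal/mol.

Over 367 counted steps of this class, the same change of level shifts the reaction energy by -5.2 kcal/mol in the median, by -6.1 kcal/mol to -4.8 kcal/mol in eight of ten; among those counted, this step lies inside that span.

Given a further step of the class, take 5.2 kcal/mol off its reaction energy at B3LYP-D3(BJ)/def2-SVP to estimate the one at B3LYP-D3(BJ)/def2-TZVP, with a margin of 0.9 kcal/mol, as far as that span reaches from the median; that margin is on the change of level alone.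

On this step: -50.1 kcal/mol less 5.2 kcal/mol gives -55.3 kcal/mol; the calculation at B3LYP-D3(BJ)/def2-TZVP has -55.4 kcal/mol; the difference, 0.1 kcal/mol, is inside the margin. On the same geometries the more reliable ωB97M-V/def2-TZVP gives this step a reaction energy of -46.6 kcal/mol.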